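In `C[c:7]1nc[cH:6][n:9][n:8]1.COc1ccc([C:5]#[CH:3])cc1>>COc1ccc(-[c:5]2[cH:6]cn[c:7](C)[cH:3]2)cc1.[N:9]#[N:8]`, two carbon-carbon bonds have to form, C7-C3 and C6-C5, and two ring bonds have to break, C7-N8 and N9-C6. The ring of the first reactant has six atoms, three of them nitrogen, and C7 carries the methyl group. N8 and N9 are neighbours in that ring, and they leave it as a pair, as dinitrogen. The alkyne brings C3, which carries a hydrogen, and C5, which carries the methoxy-substituted benzene ring. The four remaining ring atoms join C3 and C5 in a new six-membered ring with one nitrogen, in which C5 bears that benzene ring and C3 stands next to the methyl-bearing C7. The step drawn here, read from left to right, is a Diels-Alder reaction of a triazine or pyridazine with an alkyne in which dinitrogen leaves in the same kinetic step. From the saddle point the path followed at this level leads down to the aromatic ring and dinitrogen and passes the bicyclic adduct's geometry without stopping at a minimum.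

How high is the saddle point of this step? How far does that height move from one kind of energy to the next? And where does the step lead? Any height needs a convention: here the level is ωB97M-V/def2-TZVP//B3LYP-D3(BJ)/def2-SVP in the gas phase, energies are told in electronic energy and a barrier is measured from the separated molecules, save where something else is named. On that footing the calculation gives the step a 23.8 kcal/mol barrier in electronic energy above the separated molecules at ωB97M-V/def2-TZVP//B3LYP-D3(BJ)/def2-SVP in the gas phase. Zero-point energy is the first term to come in, and with it the step has a 24.5 kcal/mol barrier in electronic energy with zero-point energy above the separated molecules at ωB97M-V/def2-TZVP//B3LYP-D3(BJ)/def2-SVP in the gas phase. Going from electronic energy to electronic energy with zero-point energy at B3LYP-D3(BJ)/def2-SVP in the gas phase moves the barrier, counted from the separated molecules, by 0.7 kcal/mol: the two values count as about the same. Enthalpy comes next, with a 24.0 kcal/mol barrier in enthalpy above the separated molecules at ωB97M-V/def2-TZVP//B3LYP-D3(BJ)/def2-SVP in the gas phase. Going from electronic energy to enthalpy at B3LYP-D3(BJ)/def2-SVP in the gas phase moves the barrier, counted from the separated molecules, by 0.2 kcal/mol: the two values count as about the same.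

The quantity that enters a rate constant is the difference between the saddle point and the starting molecules once the thermal terms at a stated temperature and standard state are counted in. This step carries a 37.8 kcal/mol barrier in free energy (harmonic, 1 atm) above the separated molecules at ωB97M-V/def2-TZVP//B3LYP-D3(BJ)/def2-SVP in the gas phase. Going from electronic energy to free energy (harmonic, 1 atm) at B3LYP-D3(BJ)/def2-SVP in the gas phase raises the barrier, counted from the separated molecules, by 14.0 kcal/mol. The low modes are the next term to treat: handled after Grimme, they give a 38.7 kcal/mol barrier in free energy (low modes after Grimme, 1 atm) above the separated molecules at ωB97M-V/def2-TZVP//B3LYP-D3(BJ)/def2-SVP in the gas phase. Going from electronic energy to free energy (low modes after Grimme, 1 atm) at B3LYP-D3(BJ)/def2-SVP in the gas phase raises the barrier, counted from the separated molecules, by 14.9 kcal/mol. The standard state comes last. With the other standard state, the harmonic treatment has a 35.9 kcal/mol barrier in free energy (harmonic, 1 M) above the separated molecules at ωB97M-V/def2-TZVP//B3LYP-D3(BJ)/def2-SVP in the gas phase. Going from electronic energy to free energy (harmonic, 1 M) at B3LYP-D3(BJ)/def2-SVP in the gas phase raises the barrier, counted from the separated molecules, by 12.1 kcal/mol. The treatment after Grimme has a 36.8 kcal/mol barrier in free energy (low modes after Grimme, 1 M) above the separated molecules at ωB97M-V/def2-TZVP//B3LYP-D3(BJ)/def2-SVP in the gas phase. Going from electronic energy to free energy (low modes after Grimme, 1 M) at B3LYP-D3(BJ)/def2-SVP in the gas phase raises the barrier, counted from the separated molecules, by 13.0 kcal/mol.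

The step ends with a reaction energy that comes to -96.6 kcal/mol in electronic energy between the minima at the two ends of the path at ωB97M-V/def2-TZVP//B3LYP-D3(BJ)/def2-SVP in the gas phase. The calculation also reports a reaction energy that comes to -92.9 kcal/mol in electronic energy between the minima at the two ends of the path at B3LYP-D3(BJ)/def2-SVP in the gas phase.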